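Let us take this case the way the forecaster had to take it. What could the forecaster see? The drawn structures, the list of bonds that change, the method and the medium, and the questions put to it. What stayed hidden? Every number of the calculation.

Look at the reactant yourself, `Clc1ccc([C:8]([S:3][CH2:1][CH:4]=[CH2:7])=[CH2:5])cc1`. A sulfur atom, S3, carries two groups. One is an allyl chain running C1, C4, C7. The other is a vinyl unit, C8 and C5, with the chlorophenyl ring on C8. Now look at the product, `Clc1ccc([C:8](=[S:3])[CH2:5][CH2:7][CH:4]=[CH2:1])cc1`. S3-C1 breaks. C5-C7 forms. C8-S3 rises to a double bond, and C1-C4 rises to a double bond. C5-C8 drops to a single bond, and C4-C7 drops to a single bond. Count the atoms involved: S3, C1, C4, C7, C5, C8. Six atoms, so a ring of six can carry the whole change.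

How did the forecaster get from there to a barrier? The forecaster reasoned that the bond from sulfur to the allyl carbon is long and weak, so that stretching it should cost less than the matching bond of an oxygen analogue. It expected the aryl group on C8 to conjugate with the developing carbon-sulfur double bond and to bring the barrier down somewhat. The chlorine, in the forecaster's view, was too remote to do more than tune the ring.

And the place of the transition state along the path? The forecaster thought the carbon-sulfur double bond of the product to be weak, so that the reaction should release only a small amount of energy. From that it expected a transition state neither early nor late, that is, central. For the lengths, the forecaster pictured the breaking bond as stretched clearly beyond its normal value. The forming bond was expected at a distance usual for a chair arrangement of this kind, and it was expected to be the shorter of the two.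

Now to the calculation, and geometry comes before energy. The reacting atoms form a ring of six atoms at the saddle point, in a chair. What separates the two carbon ends that have to meet? The optimised saddle point has a C5-C7 distance of 2.10 Å at the transition state, set against a C5-C7 distance of 1.55 Å at the product end of the path. On that carbon-carbon gap, the blind forecast of 2.25 Å for C5-C7 at the transition state is 0.15 Å longer than the calculated value and counts as a hit. Then the bond to sulfur. It starts with an S3-C1 distance of 1.85 Å at the reactant end of the path, and at the top of the path you find an S3-C1 distance of 2.27 Å at the transition state. The forecast of 2.48 Å for S3-C1 is 0.21 Å longer than the calculated value.

Lengths are one measure; bond orders are another. A word on terms: by bond order is meant the Wiberg bond order in the IAO basis, by charge the IAO charge, at B3LYP-D3(BJ)/def2-SVP. How far has each of the two bonds come? C5-C7 stands at 46% of its change in bond order at the transition state, and S3-C1 stands at 47% of its change in bond order. The four bonds that only change their order can be asked as well: you find C8-S3 with a bond order of 1.32 and C1-C4 with a bond order of 1.42, then C5-C8 with a bond order of 1.43 and C4-C7 with a bond order of 1.45. The calculation also assigns a synchronicity of 0.98 at the transition state. Where on the path does that place the saddle point? The blind forecast that the transition state would be central holds: the saddle point is central.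

That leaves the energies, and they need a convention: energies are given in electronic energy at ωB97M-V/def2-TZVP//B3LYP-D3(BJ)/def2-SVP in the gas phase, unless something else is named, and a barrier is counted from the minimum at the reactant end of the path. The two ends of the path are linked by a reaction energy in electronic energy between the minima at the two ends of the path at ωB97M-V/def2-TZVP//B3LYP-D3(BJ)/def2-SVP in the gas phase that comes to -2.4 kcal/mol. How high is the climb between them? Computed for this step is a barrier of 25.8 kcal/mol in electronic energy above the minimum at the reactant end of the path at ωB97M-V/def2-TZVP//B3LYP-D3(BJ)/def2-SVP in the gas phase. As to the height, the blind forecast of 26.0 kcal/mol for the barrier in electronic energy above the minimum at the reactant end of the path at ωB97M-V/def2-TZVP//B3LYP-D3(BJ)/def2-SVP in the gas phase lies 0.2 kcal/mol over the calculated value and counts as a hit.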